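`CC(=O)O/[CH:2]=[CH:3]/[CH:7]=[CH2:8].C=C[CH:1]=[O:6]`

What changes in the cycloaddition of `C=C[CH:1]=[O:6]` to a diene when the group on C2 of the diene is acetoxy in place of methyl?

The acetoxy member starts from the diene `[CH2:8]=[CH:7]/[CH:3]=[CH:2]/OC(C)=O`, the methyl member from the diene `[CH2:8]=[CH:7]/[CH:3]=[CH:2]/C`. In both, C2 carries the varied group, joined through oxygen in the acetoxy member and through carbon in the methyl member. C8 is the methylene end of the diene. On the other partner, C1 is the carbonyl carbon and bears the vinyl group, and O6 is the carbonyl oxygen. Two bonds form, C2-C1 and C8-O6, and these close a ring of six atoms that holds O6. C3-C7 rises to a double bond, while C2-C3, C7-C8 and C1-O6 each drop to a single bond. So the varied group sits on an atom that gains a bond.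

Three questions are open. How high is the barrier in each member? How far has each new bond come at the transition state? Where does the step end?

On energies, the level is ωB97M-V/def2-TZVP//B3LYP-D3(BJ)/def2-SVP in the gas phase and the energies are given in electronic energy, unless something else is named; a barrier is counted from the separated molecules. The members are compared by their exo transition states, and the endo ones are left out. In the calculation, from the methyl member to the acetoxy member the barrier in electronic energy above the separated molecules at ωB97M-V/def2-TZVP//B3LYP-D3(BJ)/def2-SVP in the gas phase goes down by 1.2 kcal/mol, from 28.6 kcal/mol to 27.4 kcal/mol.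

The group stands on C2. The bond to look at next is C2-C1, and then C8-O6 at the methylene end. The bond orders are of Wiberg's kind, in the IAO basis, at B3LYP-D3(BJ)/def2-SVP. For these two bonds and their balance, the two members are about the same in the mean share of their change in bond order that the two forming bonds have made, the share of its change in bond order that C2-C1 has made, the share of its change in bond order that C8-O6 has made and the synchronicity, all at the transition state. Along the path itself, the transition state is central in both members.

The step ends in the product `C=C[C@H:1]1[O:6][CH2:8][CH:7]=[CH:3][C@@H:2]1OC(C)=O` for the acetoxy member and `C=C[C@H:1]1[O:6][CH2:8][CH:7]=[CH:3][C@@H:2]1C` for the methyl member, each with the varied group on C2, next to C1 in the new ring. At that end of the step, the reaction energy in electronic energy between the separate, relaxed molecules of the two sides at ωB97M-V/def2-TZVP//B3LYP-D3(BJ)/def2-SVP in the gas phase for the methyl member, -22.5 kcal/mol, is higher than that for the acetoxy member, -23.8 kcal/mol.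

Last comes the pair of barriers from the geometry optimisation itself, where the barrier in electronic energy above the separated molecules at B3LYP-D3(BJ)/def2-SVP in the gas phase for the methyl member, 22.8 kcal/mol, is higher than that for the acetoxy member, 21.3 kcal/mol.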